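The question: how high is the barrier of the step `C[C@H:2]1[CH:6]=[C:9](CC#N)[CH2:7][S:8]1(=O)=O>>C/[CH:2]=[CH:6]\[C:9](CC#N)=[CH2:7].O=[S:8]=O`, and what do its bonds look like at the top of that barrier?

The forecaster could see the structures, the bonds that change, the level and the medium; it could see no number of the calculation.

The structures alone already say a good deal. The reactant `C[C@H:2]1[CH:6]=[C:9](CC#N)[CH2:7][S:8]1(=O)=O` is a five-membered ring. Going round it one meets S8, C2, C6, C9 and C7. S8 is joined to C2 and to C7, and it bears two oxygens. C2 bears a methyl group, C9 bears a cyanomethyl group, and C7 is a ring methylene. C6 sits next to C2, C9 sits next to C7, and C6 and C9 share the double bond of the ring. On the other side of the arrow stand the diene `[CH2:7]=[C:9](/[CH:6]=[CH:2]\C)CC#N` and the small molecule `O=[S:8]=O`. S8 leaves with both of its oxygens, so C2-S8 and C7-S8 break. The four carbon atoms of the ring stay linked in the order C2, C6, C9, C7. C2-C6 rises to a double bond, C9-C7 rises to a double bond, and C6-C9 drops to a single bond. The methyl group stays on C2 and the cyanomethyl group stays on C9.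

The step drawn here, read from left to right, is a cheletropic loss of sulfur dioxide from a 3-sulfolene to a diene.

The forecaster pictured C2-S8 and C7-S8 stretching in one motion. It reasoned that the stable departing molecule and the gain of conjugation should push the same way. It judged that the two oxygens should leave the carbon-sulfur bonds polarized and somewhat weak. It expected the cyanomethyl group to hardly change the barrier because of its place one atom removed from the breaking bonds. The forecaster expected a barrier a little under that of the unsubstituted parent because of the methyl group. It thought that the same methyl group should stabilise the character developing at C2 as C2-S8 lengthens. It expected C2-S8 to be the longer of the two breaking bonds at the transition state, with C7-S8 a little shorter. It pictured a central transition state.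

The answer now goes through the lengths, the bond orders, the charges and the height of the step. The calculation starts from a ring with C2-S8 measuring 1.86 Å at the reactant end of the path and C7-S8 measuring 1.84 Å.

Take C2-S8 on its own. The optimised structure has C2-S8 measuring 2.48 Å at the transition state. The forecast of 2.45 Å for C2-S8 was 0.03 Å too short, which counts as a hit.

For the bond from S8 to C7, the computed geometry shows C7-S8 measuring 2.24 Å. The forecast of 2.30 Å for C7-S8 was 0.06 Å too long, which counts as a hit.

The next matter needs a convention: bond orders are Wiberg bond orders in the IAO basis and charges are IAO charges, at B3LYP-D3(BJ)/def2-SVP. The two breaking bonds carry a bond order of 0.26 for C2-S8 at the transition state and a bond order of 0.38 for C7-S8. The carbon chain of the ring carries a bond order of 1.40 for C2-C6, a bond order of 1.34 for C9-C7 and a bond order of 1.46 for C6-C9. In terms of progress, C2-S8 stands at 65% of its change in bond order, and C7-S8 stands at 51% of its change in bond order. On average the two breaking bonds stand at 58% of their change in bond order. The same structure has a synchronicity of 0.88 at the transition state. The blind forecast that the transition state would be central holds: the saddle point is central. Along the path the bonds change in one stage.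

The charges come next. S8 shows a charge of 1.90 e on S8 at the reactant end of the path and then a charge of 1.48 e on S8 at the transition state. C2 shows a charge of -0.28 e on C2 at the reactant end of the path and then a charge of -0.12 e on C2 at the transition state. C7 shows a charge of -0.45 e on C7 at the reactant end of the path and then a charge of -0.35 e on C7 at the transition state.

What remains is the height of the step. Energies are given in electronic energy at ωB97M-V/def2-TZVP//B3LYP-D3(BJ)/def2-SVP in the gas phase, unless something else is named, and a barrier is counted from the reactant at its lowest located minimum. Between the two sides of the arrow the calculation places a reaction energy of 20.6 kcal/mol in electronic energy between the separate, relaxed molecules of the two sides at ωB97M-V/def2-TZVP//B3LYP-D3(BJ)/def2-SVP in the gas phase.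

Next, the surrounding medium. Going from the gas phase to the SMD (solvation model based on density) continuum model of acetonitrile at B3LYP-D3(BJ)/def2-SVP, in electronic energy, raises the barrier, counted from the reactant at its lowest located minimum, by 1.7 kcal/mol. Going from the gas phase to the SMD (solvation model based on density) continuum model of toluene at B3LYP-D3(BJ)/def2-SVP, in electronic energy, moves the barrier, counted from the reactant at its lowest located minimum, by 0.8 kcal/mol, which counts as about the same.

As for the height itself, on the geometries optimised at B3LYP-D3(BJ)/def2-SVP, the saddle point's and those of the minima on both sides, the barrier in electronic energy above the reactant at its lowest located minimum in the gas phase comes to 23.6 kcal/mol at B3LYP-D3(BJ)/def2-SVP, 26.7 kcal/mol at B3LYP-D3(BJ)/6-31G(d), 29.0 kcal/mol at B3LYP-D3(BJ)/def2-TZVP, 33.0 kcal/mol at ωB97X-D/def2-SVP and 38.4 kcal/mol at ωB97M-V/def2-TZVP. The blind forecast of 31.0 kcal/mol for the barrier in electronic energy above the reactant at its lowest located minimum at ωB97M-V/def2-TZVP//B3LYP-D3(BJ)/def2-SVP in the gas phase was 7.4 kcal/mol too low.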